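Can you walk me through how the four-membered ring in this molecule becomes a six-membered ring?

Gladly. Start at the reactant end of the path, with the structures as drawn, and keep the labels in view: `[H]/N=[C:8]1/NC[N:2]1/[CH:1]=[N:4]/C>>[H]/N=[C:8]1/NC[N:2]=[CH:1][N:4]1C`. Take the left side slowly. The reactant carries a four-membered ring. Going round it you meet C8, a nitrogen with its hydrogen, a methylene carbon and N2. C8 also holds a doubly bonded nitrogen outside the ring, and that nitrogen bears a hydrogen. N2 holds the side chain: C1 with its hydrogen, doubly bonded to N4, and N4 carries a methyl group.

Now read the right side the same way. The product carries a six-membered ring. Going round that one you meet C8, the same nitrogen with its hydrogen, the methylene carbon, N2, C1 and N4. The methyl group stays on N4, and the outer nitrogen stays on C8. Set the two sides against each other and you can list the changes. A new bond N4-C8 forms, and the ring bond C8-N2 breaks. C1-N2 rises to a double bond, and N4-C1 drops to a single bond. N4, C1, N2 and C8 are the reacting atoms, and at the transition state they form a ring of four atoms.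

Two conventions come next. The level is B3LYP-D3(BJ)/def2-SVP in the gas phase and the energies are given in electronic energy, unless something else is named; a barrier is counted from the minimum at the reactant end of the path. Bond orders are Wiberg bond orders in the IAO basis. The path runs in one stage.

Now put your eye on N4 and N2, each counted to C8, and walk on from the reactant end. 26% into the stretch of the path in which the bonds change, the electronic energy at B3LYP-D3(BJ)/def2-SVP in the gas phase stands at 36.7 kcal/mol above the minimum at the reactant end of the path; N4-C8 is 2.23 Å long (bond order 0.09), C8-N2 is 1.69 Å long (0.76).

Where does the transition state lie? The transition state lies at 53% of the stretch of the path in which the bonds change, and judged by how far the bond changes have come, the transition state is central. And what do N4-C8 and C8-N2 look like at that point? 53% into the stretch of the path in which the bonds change, the electronic energy at B3LYP-D3(BJ)/def2-SVP in the gas phase stands at 53.0 kcal/mol above the minimum at the reactant end of the path; N4-C8 is 1.98 Å long (bond order 0.38), C8-N2 is 2.06 Å long (0.34).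

How high is the climb to it? The climb comes out as a 53.0 kcal/mol barrier in electronic energy above the minimum at the reactant end of the path at B3LYP-D3(BJ)/def2-SVP in the gas phase. Beside it stands a 55.7 kcal/mol barrier in electronic energy above the minimum at the reactant end of the path at ωB97M-V/def2-TZVP//B3LYP-D3(BJ)/def2-SVP in the gas phase.

Keep walking, and return to N4 and C8, and to N2 with them. 73% into the stretch of the path in which the bonds change, the electronic energy at B3LYP-D3(BJ)/def2-SVP in the gas phase stands at 38.7 kcal/mol above the minimum at the reactant end of the path; N4-C8 is 1.77 Å long (bond order 0.70), C8-N2 is 2.31 Å long (0.06). At 73% of that stretch the path is not yet at its end: the energy there lies 63.6 kcal/mol above the minimum at the product end of the path. The calculation finds a reaction energy in electronic energy between the minima at the two ends of the path at B3LYP-D3(BJ)/def2-SVP in the gas phase that comes to -24.9 kcal/mol.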